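The azide `COC[N:2]=[N+:8]=[N-:7]` carries its only substituent on N2: a methylene group links N2 to a methoxy oxygen, so the methoxymethyl group stands directly on a reacting atom. N8, in the middle of the chain, bears the formal positive charge. The terminal N7 bears the formal negative charge and no substituent. The alkyne `C[C:1]#[C:3]Br` is substituted at both ends: C1 bears a methyl group, C3 bears a bromine atom, and the triple bond C1-C3 lies between them. Neither partner holds a ring. The drawn product is `COC[n:2]1[n:8][n:7][c:3](Br)[c:1]1C`. Its ring has five members: the three nitrogens N2, N8 and N7 in a row, closed by the two carbons C3 and C1. Each substituent stays where it stood: the methoxymethyl group on N2, the methyl group on C1, the bromine atom on C3. The methylene carbon and the methoxy oxygen take no part in the bond changes, and the carbon-bromine bond remains intact. The drawing also fixes how the ends pair: N2 meets the methyl-bearing C1, and N7 meets the bromine-bearing C3. N2-C1 and N7-C3 are therefore the two bonds that form. No bond breaks, and the product holds every atom of both partners, so the step is a cycloaddition of the azide chain across the triple bond. The formal charges of the azide are gone from the product, which is drawn neutral throughout. The other bonds between reacting atoms survive as ring bonds: N2-N8 and N8-N7 from the azide chain, C1-C3 from the alkyne, each with its bond order reduced. Both new bonds belong to the same step, and at the saddle point the reacting atoms form a ring of five atoms, in the sequence N2, N8, N7, C3, C1. How high is the barrier of this step? Energies are electronic, at B3LYP-D3(BJ)/def2-SVP; the barrier is counted from the complex of the two partners; each number in a solvent rests on single points at the gas-phase geometries and is set against the gas phase; 0.5 kcal/mol or less counts as about the same. The calculation finds a barrier of 21.4 kcal/mol in the gas phase for this step. With the conductor-like model, acetonitrile raises the barrier by 0.4 kcal/mol; toluene raises it by 0.3 kcal/mol: both count as about the same as in the gas phase. With SMD, acetonitrile lowers the barrier by 0.2 kcal/mol; toluene lowers it by 0.5 kcal/mol: both count as about the same as in the gas phase. The two continuum models part most for toluene: SMD gives a barrier 0.8 kcal/mol lower than the conductor-like model. By charge is meant the IAO charge. The labelled atoms are the azide nitrogens N2, N8 and N7 and the alkyne carbons C1 and C3; at them N2-C1 and N7-C3 form, while N2-N8, N8-N7 and C1-C3 are reduced in bond order. Signs aside, the labelled atoms bear 0.28 e less charge at the transition state than at the reactant end of the path. Take the 7,221 steps computed alike whose labelled atoms bear over 0.10 e less charge, signs aside, at the transition state: in every 100 of them acetonitrile in the conductor-like model lowers the barrier in 31, leaves it about the same in 37 and raises it in 32; this step is among the 37 with about the same barrier; in SMD acetonitrile leaves this step's barrier about the same.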